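What happens in this step, and how far does its barrier shift between two kinds of calculation?

Start with what is drawn: `C[C:2]#[N+:1][CH2-:4].COc1cccc([C:5]#[C:7]C)c1>>COc1cccc([C:5]2=[C:7](C)[C:2](C)=[N:1][CH2:4]2)c1`. One molecule, `[CH2-:4][N+:1]#[C:2]C`, has its reacting atoms in a row: C2 carries a methyl group and a triple bond to N1, N1 carries the formal positive charge, and C4 is a methylene end with the formal negative charge. The other molecule, `C[C:7]#[C:5]c1cccc(OC)c1`, is an alkyne: C5 carries a phenyl ring with a methoxy group in the meta position, and C7 carries a methyl group.

As drawn, from left to right, this step is a 1,3-dipolar cycloaddition of a nitrile ylide to an alkyne.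

Now pair up the ends. The methylene carbon C4 meets C5, the alkyne carbon with the ring on it, and C4-C5 forms. The methyl-bearing carbon C2 meets the methyl-bearing carbon C7, and C2-C7 forms. The alkyne's C7-C5 drops to a double bond. Between C2 and N1 the triple bond becomes a double bond, and the formal charges on N1 and C4 are gone. The product, `COc1cccc(C2=C(C)C(C)=NC2)c1`, has a new five-membered ring of four carbons and one nitrogen, and that ring holds both double bonds.

The geometries come from B3LYP-D3(BJ)/def2-SVP; the barriers, electronic energies in the gas phase, count from the separated molecules. This step's barrier is 14.2 kcal/mol at B3LYP/def2-SVP and 6.8 kcal/mol at B3LYP-D3(BJ)/def2-SVP: it moves by -7.4 kcal/mol. The class's own record, 143 steps computed alike: a median move of -6.3 kcal/mol, eight of ten from -9.1 kcal/mol to -5.2 kcal/mol: this step lies inside that span. Take the barrier at B3LYP/def2-SVP of a next step computed alike and add the median of its class; the barrier at B3LYP-D3(BJ)/def2-SVP should lie within 2.8 kcal/mol of that: of the steps counted, eight of ten or more bear that out. Two distances for this step: 7.4 kcal/mol between its barriers at B3LYP/def2-SVP and at B3LYP-D3(BJ)/def2-SVP as they stand, 1.1 kcal/mol once the median is added (7.9 kcal/mol): the latter is within the allowance. The 143 steps counted include this step.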